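`N#C[C:1]#[N+:6][O-:9].C[C:4]1=[CH:3]CCC1=O`

The ring of atoms in which the bonds change has five members: C1, N6 and O9 from one reactant, C3 and C4 from the other. The three-atom unit belongs to `N#C[C:1]#[N+:6][O-:9]`, an open chain of five non-hydrogen atoms. In it, C1 is joined to N6 by a triple bond and N6 is joined to O9 by a single bond; as drawn, N6 carries a formal positive charge and O9 a formal negative charge. The substituent on C1 is a cyano group, attached through its carbon atom.

The other reactant, `C[C:4]1=[CH:3]CCC1=O`, is a cyclic ketone whose ring holds five carbon atoms and one carbon-carbon double bond. C4 is one end of that double bond; it bears a methyl group and is bonded directly to the carbonyl carbon. C3 is the other end; it bears one hydrogen and is bonded to a methylene group, and a second methylene group links that one to the carbonyl carbon.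

In this step the two molecules are joined at two sites: C1-C3 forms, and O9-C4 forms. In the same step, C3-C4 drops to a single bond and C1-N6 drops to a double bond. The link between N6 and O9 is drawn as a single bond on both sides of the equation, and the product carries no formal charges.

The product, `C[C@:4]12[O:9][N:6]=[C:1](C#N)[C@H:3]1CCC2=O`, holds two rings that share C3 and C4. One is the original carbocycle, which keeps its ketone. The other is the new ring, running through C1, N6, O9, C4 and C3. The cyano group stays on C1, outside the new ring. The methyl group stays on C4, whose other neighbours are now O9, C3 and the carbonyl carbon. C3 keeps its hydrogen and its methylene neighbour, and it is now bonded to C1 as well.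

For this reaction's class there is a card, counted over 34 reactions that we computed ourselves; as drawn, each is a 1,3-dipolar cycloaddition of a nitrile oxide to an alkene, and each has a path that joins its two ends; all of them pair a nitrile oxide with a cyclic enone, come from parent structures in which the group on the nitrile oxide's carbon and the group on the double-bond carbon beside the carbonyl carbon of the cyclopentenone are varied, and have 10 to 12 non-hydrogen atoms in all. At ωB97M-V/def2-TZVP//B3LYP-D3(BJ)/def2-SVP in the gas phase, all energies are electronic; a barrier counts from the separated molecules. The card's median barrier is 12.2 kcal/mol, and eight of ten of its barriers lie between 8.8 kcal/mol and 15.0 kcal/mol. The card's test on itself: each member is left out in turn and given the median of the others; the mean absolute error is 2.3 kcal/mol, and 41% of the estimates lie within two kcal/mol. Made without this reaction, the estimate is 12.0 kcal/mol. Computed for this reaction itself, the barrier is 13.7 kcal/mol. That lies inside the span of the card's middle eight tenths. The estimate missed by 1.7 kcal/mol, too low; that is smaller than the card's mean error of 2.3 kcal/mol. At the saddle point, for C1-C3 the card's middle eight tenths run from 2.11 Å to 2.26 Å, the card's estimate is 2.21 Å, the calculated length 2.18 Å; for O9-C4 the card's middle eight tenths run from 2.16 Å to 2.56 Å, the card's estimate is 2.30 Å, the calculated length 2.47 Å. By how far its bonds have changed, this is an early transition state.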